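How high is the barrier of this step, and which number should I quote for it?

Here is the step as drawn: `COC(=O)[C:2](C)=[N+:8]=[N-:7].CCOC(=O)C[C:9]#[CH:4]>>CCOC(=O)C[C:9]1=[CH:4][C@:2](C)(C(=O)OC)[N:8]=[N:7]1`. C2 carries a methyl group and an ester group, and it is doubly bonded to N8, which is joined to the terminal N7. On the other partner, C4 is the alkyne end that bears a hydrogen. C9 carries a methylene group, and that methylene group bears an ethyl ester. In the product, C2-C4 and N7-C9 are new bonds, C2-N8 drops to a single bond, and C4-C9 drops from a triple to a double bond. Together they close a ring of five atoms.

As drawn, from left to right, this step is a 1,3-dipolar cycloaddition of a diazo compound to an alkyne.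

From the structures alone, a barrier estimate can already be attempted. The forecaster reasoned that the ester group on C2 would pull electron density out of the dipole. The forecaster judged the alkyne an essentially unactivated partner that would offer no special lowering of the barrier. For the energy of the whole step, the forecaster reasoned that two pi bonds would become two sigma bonds. The forecaster expected the conjugation lost by the diazo compound to take something back from that gain. The forecaster concluded that the step would still run downhill.

Now for the numbers. From here on, unless something else is named, barriers are counted from the separated molecules and given in electronic energy, in the gas phase, at ωB97M-V/def2-TZVP//B3LYP-D3(BJ)/def2-SVP. The calculation finds a barrier of 17.6 kcal/mol in electronic energy above the separated molecules at ωB97M-V/def2-TZVP//B3LYP-D3(BJ)/def2-SVP in the gas phase for this saddle point. The blind forecast of 22.0 kcal/mol for the barrier in electronic energy above the separated molecules at ωB97M-V/def2-TZVP//B3LYP-D3(BJ)/def2-SVP in the gas phase was 4.4 kcal/mol too high.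

That is one number among several, so let us walk through the kinds of energy. With zero-point energy included, the saddle point shows a barrier of 18.7 kcal/mol in electronic energy with zero-point energy above the separated molecules at ωB97M-V/def2-TZVP//B3LYP-D3(BJ)/def2-SVP in the gas phase. Enthalpy comes next, with a barrier of 18.1 kcal/mol in enthalpy above the separated molecules at ωB97M-V/def2-TZVP//B3LYP-D3(BJ)/def2-SVP in the gas phase. In free energy, the same saddle point shows a barrier of 32.6 kcal/mol in free energy (harmonic, 1 atm) above the separated molecules at ωB97M-V/def2-TZVP//B3LYP-D3(BJ)/def2-SVP in the gas phase.

The treatment of low modes after Grimme gives each vibration an entropy between that of a harmonic oscillator and that of a free rotor, closer to the rotor the softer the vibration, while zero-point energy and enthalpy stay harmonic. With that treatment the saddle point shows a barrier of 33.3 kcal/mol in free energy (low modes after Grimme, 1 atm) above the separated molecules at ωB97M-V/def2-TZVP//B3LYP-D3(BJ)/def2-SVP in the gas phase. Changing the standard state gives a barrier of 30.7 kcal/mol in free energy (harmonic, 1 M) above the separated molecules at ωB97M-V/def2-TZVP//B3LYP-D3(BJ)/def2-SVP in the gas phase. The two changes applied at once give a barrier of 31.4 kcal/mol in free energy (low modes after Grimme, 1 M) above the separated molecules at ωB97M-V/def2-TZVP//B3LYP-D3(BJ)/def2-SVP in the gas phase.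

Then there is the question of where the count starts. The calculation also has a barrier of 24.8 kcal/mol in electronic energy above the complex of the two partners at ωB97M-V/def2-TZVP//B3LYP-D3(BJ)/def2-SVP in the gas phase. The free-energy count from there comes to a barrier of 26.8 kcal/mol in free energy (harmonic, 1 atm) above the complex of the two partners at ωB97M-V/def2-TZVP//B3LYP-D3(BJ)/def2-SVP in the gas phase. Counted from the complex of the two partners the barrier in electronic energy at B3LYP-D3(BJ)/def2-SVP in the gas phase is 10.9 kcal/mol higher than counted from the separated molecules. The depth of the complex is no sharp number here: in a double-zeta basis close partners borrow each other's basis functions, and that lowers both the complex and the transition state by a few kcal/mol against the separated molecules.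

Last, let us see where the step leads. The path ends with a reaction energy that comes to -37.2 kcal/mol in electronic energy between the minima at the two ends of the path at B3LYP-D3(BJ)/def2-SVP in the gas phase. Its ends also show a reaction energy that comes to -43.8 kcal/mol in electronic energy between the minima at the two ends of the path at ωB97M-V/def2-TZVP//B3LYP-D3(BJ)/def2-SVP in the gas phase. The two sides have a reaction energy that comes to -51.7 kcal/mol in electronic energy between the separate, relaxed molecules of the two sides at ωB97M-V/def2-TZVP//B3LYP-D3(BJ)/def2-SVP in the gas phase. The blind forecast of -35.0 kcal/mol for the reaction energy in electronic energy between the separate, relaxed molecules of the two sides at ωB97M-V/def2-TZVP//B3LYP-D3(BJ)/def2-SVP in the gas phase was 16.7 kcal/mol too high.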